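`C[O:7][C@H:2](N)[C@H:5]1N[CH2:4]1`

The ring of atoms in which the bonds change has four members at the saddle point, C2, C4, C5 and O7, in the reaction `C[O:7][C@H:2](N)[C@H:5]1N[CH2:4]1>>C[O:7][C@H:5]1N[CH2:4][C@H:2]1N`. What changes in this step is this: a carbon-carbon bond forms, a carbon-oxygen bond forms, a carbon-carbon bond breaks and a carbon-oxygen bond breaks; the class of this step holds steps that start from one molecule, taken from two public data sets and computed anew, that share one pattern of such changes with it. Membership goes by the changing bonds and by which of them share an atom, not by what else the molecule bears; the largest member has 10 non-hydrogen atoms.

The reactant is an aziridine: a three-membered ring of C4, C5 and a nitrogen that carries one hydrogen. C4 is the methylene carbon of that ring, bonded to the nitrogen and to C5. C5 carries one hydrogen and the side chain, which starts at C2. C2 has three further partners: a hydrogen, a free amino group and O7. O7 is the oxygen of a methoxy group, and its other bond goes to a methyl carbon. C2 and C5 are each drawn with a defined configuration. Two bonds are lost in this step: C5-C4 breaks, opening the three-membered ring between its two carbons, and C2-O7 breaks, parting the methoxy group from C2. Two bonds are new: C2-C4 forms and C5-O7 forms. The product is an azetidine, a four-membered ring of C2, C4, C5 and the nitrogen. In it C5 bears the methoxy group beside the ring nitrogen, and C2, still with its amino group, is now bonded to the methylene carbon C4.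

B3LYP-D3(BJ)/def2-SVP for energies, geometries and harmonic frequencies alike, an ideal gas at 298.15 K and 1 atm; in this class one molecule passes through the saddle point, and barriers count from the minimum at the reactant end of the path. A free energy of activation holds more than the electronic barrier: the changes in zero-point energy and thermal enthalpy, and the entropy change times minus the temperature. This step's barrier: 79.5 kcal/mol in electronic energy, 74.6 kcal/mol in free energy; the correction is -4.9 kcal/mol. A lone molecule gives up neither its translation nor much of its rotation on the way up, so the entropy term stays small: -0.9 kcal/mol. Among 92 steps of this class the correction runs from -6.5 kcal/mol to -2.4 kcal/mol in four cases of five, with -4.9 kcal/mol as its median; the step told here lies inside that range. With 4.9 kcal/mol taken off, the electronic barrier met the barrier in free energy within 2.5 kcal/mol in at least four of five counted steps; the same serves for a further step of the class. For this step the median correction gives 74.6 kcal/mol, the computed barrier 74.6 kcal/mol: a gap of 0.0 kcal/mol, inside the margin.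

How often such an estimate holds was counted on some computed cases of the class; for further cases it may hold less often.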